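`[CH:2]#[N+:1][CH2-:5].Fc1ccccc1C[C:9]#[CH:8]`

Two bonds have to be made in this step, C2-C8 and C5-C9, and the drawing shows where: `[CH:2]#[N+:1][CH2-:5].Fc1ccccc1C[C:9]#[CH:8]>>Fc1ccccc1C[C:9]1=[CH:8][CH:2]=[N:1][CH2:5]1`. C2 is the carbon that carries one hydrogen and sits on N1 by a triple bond. It forms its new bond to C8, the terminal alkyne carbon. C5 is the methylene carbon with the formal negative charge, and it forms its new bond to C9, the alkyne carbon that carries the fluorinated benzyl group. Nothing is drawn as breaking. C8-C9, a triple bond in the alkyne, stands as a double bond in the product, and N1-C2 likewise drops from a triple to a double bond. The product `Fc1ccccc1C[C:9]1=[CH:8][CH:2]=[N:1][CH2:5]1` has a five-membered ring with one nitrogen in it, and the formal charges on N1 and C5 are gone.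

As drawn, from left to right, this step is a 1,3-dipolar cycloaddition of a nitrile ylide to an alkyne.

The saddle point and the minima on both sides were optimised at B3LYP-D3(BJ)/def2-SVP, and the other levels here are single points on those structures. For someone planning this ring closure, two things are open. How high is the saddle point above the complex of the two partners? And what does each level give for that barrier and for the whole step?

Unless the sentence names something else, read every energy as electronic energy at B3LYP-D3(BJ)/def2-SVP in the gas phase and every barrier as measured from the complex of the two partners. At the level of the optimisation, the calculation arrives at an 11.6 kcal/mol barrier at B3LYP-D3(BJ)/def2-SVP in the gas phase, in electronic energy, above the complex of the two partners. For the whole step, the same calculation has a reaction energy of -88.6 kcal/mol at B3LYP-D3(BJ)/def2-SVP in the gas phase, in electronic energy, between the minima at the two ends of the path.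

Now the first single point, which brings a 12.0 kcal/mol barrier at M06-2X/6-311+G(d,p)//B3LYP-D3(BJ)/def2-SVP in the gas phase, in electronic energy, above the complex of the two partners. Its figure for the whole step is a reaction energy of -89.9 kcal/mol at M06-2X/6-311+G(d,p)//B3LYP-D3(BJ)/def2-SVP in the gas phase, in electronic energy, between the minima at the two ends of the path. Set against the starting level, the barrier reads like this: with B3LYP-D3(BJ)/def2-SVP as the reference, M06-2X/6-311+G(d,p)//B3LYP-D3(BJ)/def2-SVP moves the barrier, counted from the complex of the two partners, by no more than 0.4 kcal/mol, in electronic energy in the gas phase: the two values count as about the same.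

The second single point brings a 10.5 kcal/mol barrier at PBE0-D3(BJ)/def2-TZVP//B3LYP-D3(BJ)/def2-SVP in the gas phase, in electronic energy, above the complex of the two partners. Its figure for the whole step is a reaction energy of -96.5 kcal/mol at PBE0-D3(BJ)/def2-TZVP//B3LYP-D3(BJ)/def2-SVP in the gas phase, in electronic energy, between the minima at the two ends of the path. With B3LYP-D3(BJ)/def2-SVP as the reference, PBE0-D3(BJ)/def2-TZVP//B3LYP-D3(BJ)/def2-SVP gives a barrier, counted from the complex of the two partners, that is 1.1 kcal/mol lower, in electronic energy in the gas phase.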